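Which bonds are made and which are broken in `CCC[C@H:9]([CH3:6])[O:3][CH:4]=[O:2]>>CCC[CH:9]=[CH2:6].[O:3]=[CH:4][OH:2]`, and what are the molecules on each side?

As drawn, from left to right, this step is an ester pyrolysis (syn elimination of an acid from a carboxylic or carbonic ester).

H6-O2 is the one bond that forms; H6-C6 and C9-O3 are the two that break. H6 starts on C6 and ends on O2. The reactant `CCC[C@H:9]([CH3:6])[O:3][CH:4]=[O:2]` is the formate ester of a secondary pentanol: O3 joins C9 to the formyl carbon C4, and O2 is the carbonyl oxygen. C6 is the methyl carbon attached to C9, and H6 is one of its three hydrogens. C9 is a stereocentre bearing a propyl chain; in the alkene it is a stereocentre no longer. The product side holds two molecules. One is the alkene `[CH2:6]=[CH:9]CCC`, pentene with its double bond at the chain end, in which C6-C9 rises to a double bond and C6 is a terminal methylene. The other is formic acid `[O:3]=[CH:4][OH:2]`, in which O3-C4 rises to a double bond, C4-O2 drops to a single bond and O2 is the hydroxyl oxygen. At the transition state the reacting atoms form a ring of six atoms.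

The two reaction energies told here are taken between the separate, relaxed molecules of the two sides, as the product side's energy less the reactant side's; everything here is at B3LYP-D3(BJ)/def2-SVP in the gas phase, the geometries and harmonic frequencies too; in this class one molecule becomes two. The electronic reaction energy of this step, 24.0 kcal/mol, becomes 20.9 kcal/mol with zero-point energy: the correction amounts to -3.1 kcal/mol. The correction is a change in zero-point energy, the energy that every vibration keeps even at absolute zero: one molecule ends as two, so some vibrations have turned into free motion, and the product side holds less zero-point energy. Leaving the class aside and counting all 8,144 computed steps in which one molecule becomes two, none larger than 24 non-hydrogen atoms, the corrections have their median at -3.8 kcal/mol; -5.0 kcal/mol to -2.4 kcal/mol holds four in five; so a step of no known class is estimated by its electronic reaction energy less 3.8 kcal/mol, with 1.4 kcal/mol as the margin. The 226 steps counted for this class have their median correction at -3.0 kcal/mol, and four in five of the corrections lie between -3.5 kcal/mol and -2.4 kcal/mol; this step lies inside that range. On a further step of the class the estimate of the reaction energy with zero-point energy is its electronic reaction energy less 3.0 kcal/mol, give or take 0.6 kcal/mol, that range's farthest reach from its median; the two margins come from how far the corrections scatter; the error of the level itself is in neither. The coarser rule, worked on this step, gives 20.2 kcal/mol where the calculation has 20.9 kcal/mol: 0.7 kcal/mol apart, inside the coarser rule's margin of 1.4 kcal/mol. The class's rule yields 24.0 kcal/mol less 3.0 kcal/mol, that is 21.0 kcal/mol, and leaves 0.1 kcal/mol to the computed 20.9 kcal/mol: inside the class's margin of 0.6 kcal/mol; the nearer estimate is the class's.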